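`CC(C)(C)[C:9]1=[CH:2][C@H:6](C)[S:7](=O)(=O)[CH2:8]1`

Two bonds have to break in this reaction, C6-S7 and C8-S7: `CC(C)(C)[C:9]1=[CH:2][C@H:6](C)[S:7](=O)(=O)[CH2:8]1>>CC(C)(C)[C:9](/[CH:2]=[CH:6]/C)=[CH2:8].O=[S:7]=O`. Read the ring round and you see what they hold: S7 carries two oxygens and is joined to C6 and C8, C8 is a methylene, C9 bears the tert-butyl group, C2 is tied to C9 by the ring's double bond, and C6 carries the methyl group. Cutting C6-S7 and C8-S7 frees S7 with its two oxygens as `O=S=O`. In the same step C6-C2 rises to a double bond, C9-C8 rises to a double bond, and C2-C9 drops to a single bond. What is left is the diene `[CH2:8]=[C:9](/[CH:2]=[CH:6]/C)C(C)(C)C`, with the tert-butyl group on C9 and the methyl group on C6. As drawn, from left to right, this step is a cheletropic loss of sulfur dioxide from a 3-sulfolene to a diene.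

Now, where does the energy come in? You have one saddle point and the minima on both sides, all optimised at B3LYP-D3(BJ)/def2-SVP, and every other level you meet today is a single point on those geometries. Two questions are open. How high is the saddle point at the level of the optimisation? What does each other level make of that same saddle point? The level is B3LYP-D3(BJ)/def2-SVP in the gas phase and the energies are given in electronic energy, unless something else is named; a barrier is counted from the reactant at its lowest located minimum. The calculation gives a barrier in electronic energy above the reactant at its lowest located minimum at B3LYP-D3(BJ)/def2-SVP in the gas phase that comes to 20.5 kcal/mol. The step as a whole comes with a 13.5 kcal/mol reaction energy in electronic energy between the separate, relaxed molecules of the two sides at B3LYP-D3(BJ)/def2-SVP in the gas phase.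

Now keep the functional and change the basis set. What do you get at B3LYP-D3(BJ)/def2-TZVP? For the saddle point you now have a barrier in electronic energy above the reactant at its lowest located minimum at B3LYP-D3(BJ)/def2-TZVP//B3LYP-D3(BJ)/def2-SVP in the gas phase that comes to 25.2 kcal/mol. Going from B3LYP-D3(BJ)/def2-SVP to B3LYP-D3(BJ)/def2-TZVP//B3LYP-D3(BJ)/def2-SVP, in electronic energy in the gas phase, raises the barrier, counted from the reactant at its lowest located minimum, by 4.7 kcal/mol. The step as a whole comes with a 17.5 kcal/mol reaction energy in electronic energy between the separate, relaxed molecules of the two sides at B3LYP-D3(BJ)/def2-TZVP//B3LYP-D3(BJ)/def2-SVP in the gas phase.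

Next, take the basis set you began with and another functional. What about PBE0-D3(BJ)/def2-SVP? That single point gives a barrier in electronic energy above the reactant at its lowest located minimum at PBE0-D3(BJ)/def2-SVP//B3LYP-D3(BJ)/def2-SVP in the gas phase that comes to 27.7 kcal/mol. Going from B3LYP-D3(BJ)/def2-SVP to PBE0-D3(BJ)/def2-SVP//B3LYP-D3(BJ)/def2-SVP, in electronic energy in the gas phase, raises the barrier, counted from the reactant at its lowest located minimum, by 7.2 kcal/mol. For the whole step you read a 24.8 kcal/mol reaction energy in electronic energy between the separate, relaxed molecules of the two sides at PBE0-D3(BJ)/def2-SVP//B3LYP-D3(BJ)/def2-SVP in the gas phase.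

One level remains, and it differs from your starting level in functional and in basis set at once. Which barrier belongs to ωB97M-V/def2-TZVP? Here you find a barrier in electronic energy above the reactant at its lowest located minimum at ωB97M-V/def2-TZVP//B3LYP-D3(BJ)/def2-SVP in the gas phase that comes to 34.4 kcal/mol. Beside it stands a 21.6 kcal/mol reaction energy in electronic energy between the separate, relaxed molecules of the two sides at ωB97M-V/def2-TZVP//B3LYP-D3(BJ)/def2-SVP in the gas phase. Going from B3LYP-D3(BJ)/def2-SVP to ωB97M-V/def2-TZVP//B3LYP-D3(BJ)/def2-SVP, in electronic energy in the gas phase, raises the barrier, counted from the reactant at its lowest located minimum, by 13.8 kcal/mol.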